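`Clc1ccccc1[C:8]1=[CH:1][CH2:4]O[CH2:9]1>>Clc1ccccc1-[c:8]1[cH:1][cH:4]o[cH:9]1.[H][H]`

`C[Si](C)(C)O[C:8]1=[CH:1][CH2:4]O[CH2:9]1>>C[Si](C)(C)O[c:8]1[cH:1][cH:4]o[cH:9]1.[H][H]`

The pair shown is made of two reactions of a single class: from left to right as drawn, a loss of dihydrogen from a five-membered ring (a 1,4-elimination across the ring) each time.

One thing differs between the two structures: the group on C8, which is a 2-chlorophenyl group in the 2-chlorophenyl member and a trimethylsiloxy group, bound through its oxygen, in the trimethylsiloxy member. The left-hand side of each reaction is one molecule, a five-membered ring made of C8, C1, C4, the ring oxygen and C9, with a double bond between C8 and C1. C4 and C9 flank the ring oxygen and carry two hydrogens each, among them H4 on C4 and H9 on C9. The right-hand side is two molecules: dihydrogen and the ring, now with one hydrogen each on C4 and C9 and with two double bonds. The H4-H9 bond is new on that side. H4-C4 and C9-H9 are gone. C4-C1 rises to a double bond, C8-C9 rises to a double bond, and C1-C8 drops to a single bond. On both sides, the varied group sits on C8, itself an atom whose ring bonds change. C8 is next to C9, which gives up H9. C4 is further off, with C1 between it and C8.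

The four numbers rest on the structures optimised in the gas phase; both reaction energies are defined alike: the difference between the separate, relaxed molecules of the two sides, with the left-hand side subtracted; the reaction energies compared are electronic ones, from the single level B3LYP-D3(BJ)/def2-SVP; two reaction energies within 1.0 kcal/mol of each other are too close to call; otherwise the more negative one is named as the lower.

In the gas phase, 12.8 kcal/mol is computed as the reaction energy of the 2-chlorophenyl member, 17.3 kcal/mol as that of the trimethylsiloxy member: the 2-chlorophenyl member is lower in reaction energy by 4.5 kcal/mol.

The 2-chlorophenyl member has a reaction energy of 13.1 kcal/mol in a conductor-like polarizable continuum model of acetonitrile, the trimethylsiloxy member one of 17.2 kcal/mol: a difference of 4.1 kcal/mol, and the 2-chlorophenyl member lies lower.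

On paper, the trimethylsiloxy member's reaction forwards and the 2-chlorophenyl member's backwards add up to an exchange, whose energy is the trimethylsiloxy member's reaction energy less the 2-chlorophenyl member's.

From the gas phase to the conductor-like model of acetonitrile, +0.3 kcal/mol is the shift of the 2-chlorophenyl member's reaction energy and -0.1 kcal/mol that of the trimethylsiloxy member's; the difference was +4.5 kcal/mol and becomes +4.1 kcal/mol: a change of 0.4 kcal/mol.

In this class, where 213 pairs of 178 reactions are counted, the median sizes are 1.1 kcal/mol for the shift of a reaction energy and 0.1 kcal/mol for the change of a difference; in eight pairs out of ten the change stays at 0.3 kcal/mol or less; 88 pairs can be ranked in the gas phase, and in the conductor-like model of acetonitrile the ranking is unchanged in 82, reversed in none and lost, as too close, in 6; this pair was itself counted.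

Looking ahead to the next pair of this class, no correction is applied: the difference in the gas phase is taken over in the conductor-like model of acetonitrile, and eight times out of ten that misses by 0.3 kcal/mol or less; in 82 of the 88 ranked pairs the lower member stays the same; single reaction energies are shifted at least twice as much, 1.1 kcal/mol against 0.1 kcal/mol in the median; whether the continuum model is right in itself, these counts do not say.

This pair's own difference changes by 0.4 kcal/mol between the two settings, outside the rule's 0.3 kcal/mol; the ranking is the same both times: the 2-chlorophenyl member lies lower in the gas phase and in the conductor-like model of acetonitrile.

How often such an estimate holds was counted on some computed cases of the class; for further cases it may hold less often.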